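At the reactant end of the path stand two partners, each a neutral molecule. The reaction as drawn is `C[S:6]Cc1ccoc1.C[CH:1](C)[Cl:3]>>C[S@@+:6](Cc1ccoc1)[CH:1](C)C.[Cl-:3]`. The step drawn here, read from left to right, is a bimolecular alkylation of a sulfide by an alkyl halide to a sulfonium salt. The sulfide `C[S:6]Cc1ccoc1` has S6 bonded to two carbon atoms: one belongs to a methyl group, the other to a methylene group that links S6 to a five-membered ring holding one oxygen atom. The alkyl halide `C[CH:1](C)[Cl:3]` has C1 bonded to two methyl groups, one hydrogen atom and Cl3. On the right of the arrow, S6 bears three carbon groups and a formal positive charge: the methyl group, the methylene group and C1 with its two methyl groups. Cl3 stands alone there as a chloride ion with a formal negative charge. Reading the two sides against each other gives the list of changes: one bond forms, S6-C1, and one bond breaks, C1-Cl3. The five-membered ring, the methyl group on S6 and the methylene group keep their connections on both sides of the arrow. A neutral pair thus turns into a pair of ions.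

Unless something else is named, an energy here is an electronic energy at B3LYP-D3(BJ)/ma-def2-SVP (with p functions on hydrogen) in a conductor-like polarizable continuum model of acetonitrile, and a barrier is counted from the complex of the two partners; the geometries were optimised in that medium too. Charges are IAO charges and bond orders are Wiberg bond orders in the IAO basis. The drawing leaves open the height of the barrier, the place of the transition state on the path and the state of the two changing bonds there. Both of these bonds meet at C1, and the lengths to look at are those of S6-C1 and C1-Cl3: 3% into the stretch of the path in which the bonds change, the electronic energy at B3LYP-D3(BJ)/ma-def2-SVP (with p functions on hydrogen) in a conductor-like polarizable continuum model of acetonitrile stands at 7.4 kcal/mol above the complex of the two partners; S6-C1 is 3.12 Å long (bond order 0.02), C1-Cl3 is 2.04 Å long (0.80).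

Where does the transition state lie? The transition state lies at 45% of the stretch of the path in which the bonds change. Judged by how far the bond changes have come, the transition state is central. What do S6-C1 and C1-Cl3 look like there? 45% into the stretch of the path in which the bonds change, the electronic energy at B3LYP-D3(BJ)/ma-def2-SVP (with p functions on hydrogen) in a conductor-like polarizable continuum model of acetonitrile stands at 18.6 kcal/mol above the complex of the two partners; S6-C1 is 2.67 Å long (bond order 0.29), C1-Cl3 is 2.56 Å long (0.32). How high is the barrier to be crossed? The calculation finds a barrier in electronic energy above the complex of the two partners at B3LYP-D3(BJ)/ma-def2-SVP (with p functions on hydrogen) in a conductor-like polarizable continuum model of acetonitrile that comes to 18.6 kcal/mol. Beside it stands a barrier in electronic energy above the complex of the two partners at ωB97M-V/def2-TZVP//B3LYP-D3(BJ)/ma-def2-SVP (with p functions on hydrogen) in a conductor-like polarizable continuum model of acetonitrile that comes to 27.6 kcal/mol. Along the path the bonds change in one stage.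

The same two bonds, S6-C1 and C1-Cl3, are the ones to read once more: 96% into the stretch of the path in which the bonds change, the electronic energy at B3LYP-D3(BJ)/ma-def2-SVP (with p functions on hydrogen) in a conductor-like polarizable continuum model of acetonitrile stands at 3.6 kcal/mol above the complex of the two partners; S6-C1 is 2.06 Å long (bond order 0.82), C1-Cl3 is 3.12 Å long (0.02). The point at 96% of that stretch is not the path's end: its energy stands 9.1 kcal/mol above the minimum at the product end of the path. The calculation gives a reaction energy of -5.5 kcal/mol in electronic energy between the minima at the two ends of the path at B3LYP-D3(BJ)/ma-def2-SVP (with p functions on hydrogen) in a conductor-like polarizable continuum model of acetonitrile.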